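Let us put the two reactions on the board and read them before we think about anything else. The cyclobutyl member is `[CH2:9]=[NH+:8][CH2-:4].C/[CH:1]=[CH:6]\C1CCC1>>C[C@@H:1]1[CH2:9][NH:8][CH2:4][C@@H:6]1C1CCC1`, and the dimethoxymethyl member is `[CH2:9]=[NH+:8][CH2-:4].COC(OC)/[CH:6]=[CH:1]\C>>COC(OC)[C@@H:6]1[CH2:4][NH:8][CH2:9][C@@H:1]1C`. We have the same dipole in both, `[CH2:9]=[NH+:8][CH2-:4]`: C9 is a methylene end doubly bonded to N8, N8 carries a hydrogen and the formal positive charge, and C4 is a methylene end with the formal negative charge. The alkene is cis, with a methyl group on C1 and the group we vary on C6. That group is a ring of four carbons in `C/C=C\C1CCC1`, and a single carbon bearing two methoxy groups in `C/C=C\C(OC)OC`.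

We can also read off what must happen. C9-C1 forms and C4-C6 forms, while C9-N8 and C1-C6 each drop to a single bond. The drawn product has a ring of five atoms: C1, C9, N8, C4 and C6. Our change therefore sits directly on an atom that gains a bond, and C1, next door, keeps its methyl group in both members.

What would we say from the structures alone? One would expect the dipole to be the electron-rich partner, with the barrier hanging mainly on how well the alkene accepts density. The forecaster reasoned that the cyclobutyl group would release density into the double bond and slow the reaction. The forecaster argued that the two oxygens of the acetal carbon would withdraw density from C6 and C1 and make the alkene a better partner. The forecaster pictured an oxygen lone pair approaching the positive nitrogen-hydrogen unit of the dipole, an attraction that the hydrocarbon ring could not offer. The forecaster concluded that the dimethoxymethyl member would have the lower barrier, and it guessed a size for the gap.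

Unless something else is named, barriers are counted from the separated molecules and given in electronic energy, in the gas phase, at ωB97M-V/def2-TZVP//B3LYP-D3(BJ)/def2-SVP. The blind forecast that the dimethoxymethyl member would have the lower barrier holds: the barrier in electronic energy above the separated molecules at ωB97M-V/def2-TZVP//B3LYP-D3(BJ)/def2-SVP in the gas phase for the dimethoxymethyl member, -0.1 kcal/mol, is lower than that for the cyclobutyl member, 2.0 kcal/mol. On the size of the gap, the blind forecast of 2.5 kcal/mol for the gap by which the dimethoxymethyl member would lie below the other, both barriers taken in electronic energy above the separated molecules at ωB97M-V/def2-TZVP//B3LYP-D3(BJ)/def2-SVP in the gas phase, came out 0.4 kcal/mol too large, which counts as a hit. Writing the pair side by side on the board, the barrier in electronic energy above the separated molecules at ωB97M-V/def2-TZVP//B3LYP-D3(BJ)/def2-SVP in the gas phase of the cyclobutyl member lies 2.1 kcal/mol above that of the dimethoxymethyl member.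

Now we go to the saddle point of each member, where the reacting atoms form a ring of five atoms, endo with methyl as the reference group. The bond orders are of Wiberg's kind, in the IAO basis and the charges are IAO charges, at B3LYP-D3(BJ)/def2-SVP. We begin with C4-C6, the new bond at the carbon that carries our change, and then take C9-C1 at the methyl end. C9-C1 and C4-C6 are about equally far along at the transition state of the cyclobutyl member, and C9-C1 and C4-C6 are about equally far along at the transition state of the dimethoxymethyl member. As for the place on the path, the transition state is early in both members. Going through the bonds and the atoms around the ring, the two members are about the same in the share of its change in bond order that C9-C1 has made, the share of its change in bond order that C4-C6 has made, the charge on C9, the charge on C4 and the charge on C1, all at the transition state.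

That leaves the atom where we made the change. At C6, the charge on C6 at the transition state of the cyclobutyl member, -0.17 e, is more positive than that at the transition state of the dimethoxymethyl member, -0.20 e.

Where does the step end? The products are `C[C@@H]1CNC[C@@H]1C1CCC1` and `COC(OC)[C@@H]1CNC[C@@H]1C`, and the reaction energy in electronic energy between the separate, relaxed molecules of the two sides at ωB97M-V/def2-TZVP//B3LYP-D3(BJ)/def2-SVP in the gas phase for the cyclobutyl member, -71.7 kcal/mol, is higher than that for the dimethoxymethyl member, -73.8 kcal/mol.

Beside our first pair of barriers we write a second: the barrier in electronic energy above the separated molecules at B3LYP-D3(BJ)/def2-SVP in the gas phase for the cyclobutyl member, -0.5 kcal/mol, is higher than that for the dimethoxymethyl member, -2.5 kcal/mol.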